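What could the forecaster see, and what not? It saw the two reactants, `[H]/[N:9]=[CH:1]\C` and `N/[CH:5]=[CH:2]/O`, and the product `C[CH:1]1[NH:9][CH:5](N)[CH:2]1O`. It was told which bonds change, and it knew the method and the medium. It saw no number of the calculation.

What do the drawn structures say by themselves? C1-C2 forms and N9-C5 forms, and these two new bonds close a ring of four atoms. C2-C5 drops to a single bond, and C1-N9 drops to a single bond. C5 bears an amino group, C2 a hydroxyl group, C1 a methyl group.

How even did the forecaster think the saddle point would be? The forecaster reasoned that a thermal closure of four electrons could not go through an evenly developed arrangement. It expected a polar and uneven one instead.

Which atoms did it pair? The forecaster argued that the amino group on C5 would push electron density onto C2, and, mistakenly, that the hydroxyl group would add to this; in fact a hydroxyl group on C2 pushes pi density the other way, onto C5. The forecaster held that N9 would draw density from C1. It therefore expected C2 to attack C1. Positive charge was expected to gather at C5 and negative charge at N9. From this it guessed a moderately stretched contact between C1 and C2, and it guessed a clearly longer one between N9 and C5.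

How high did it set the barrier? The forecaster reasoned that the pi systems would have to twist and that charge would have to separate with no solvent to help. It expected the donor groups to bring the cost down, and it thought that the small ring would add a penalty.

Where did it place the transition state? The forecaster judged that one bond would be about half made and the other only beginning, with the pi bonds partly kept. It concluded that the overall position should be central.

What does the geometry look like? The calculation gives lengths of 1.91 Å for C1-C2 and 2.30 Å for N9-C5 at the transition state.

How far have the bonds changed? A convention comes before any such number: by bond order is meant the Wiberg bond order in the IAO basis, by charge the IAO charge, at B3LYP-D3(BJ)/def2-SVP on the data set's geometries. On each forming bond the calculation gives this much: C1-C2 has made 51% of its change in bond order at the transition state, and N9-C5 has made 21% of its change in bond order. For the pair, on average the two forming bonds stand at 36% of their change in bond order. The two former double bonds show a bond order of 1.11 for C2-C5 and a bond order of 1.30 for C1-N9.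

Where does the charge sit? The calculation puts a charge of -0.72 e on N9 and a charge of 0.15 e on C5.

How are the energies counted? The convention is this: unless something else is named, an energy here is an electronic energy at B3LYP-D3/TZVP in the gas phase, and a barrier is counted from the separate reactants, each as the data set optimised it on its own. The energies are the RGD1 data set's own, at B3LYP-D3/TZVP; the set assigned the saddle point to this reaction with a trained classifier and reports no path followed from it at a DFT level; bond orders and charges are ours, at B3LYP-D3(BJ)/def2-SVP on the data set's geometries.

How high is the barrier? The calculation gives a barrier of 52.3 kcal/mol in electronic energy at B3LYP-D3/TZVP in the gas phase (above the separate reactants, each as the data set optimised it on its own).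

What of the two sides? The calculation gives a reaction energy of -9.7 kcal/mol in electronic energy at B3LYP-D3/TZVP in the gas phase (between the molecules of the two sides, each as the data set optimised it on its own). For the back reaction it gives a 62.0 kcal/mol reverse barrier in electronic energy at B3LYP-D3/TZVP in the gas phase (above the product as the data set optimised it on its own).

What became of the guesses? On the carbon-carbon contact, the blind forecast of 2.10 Å for C1-C2 at the transition state came out 0.19 Å too long. On the nitrogen-carbon contact, the forecast of 2.60 Å for N9-C5 came out 0.30 Å too long. On the position, the blind forecast that the transition state would be central does not hold: this is an early transition state. On the height, the blind forecast of 32.0 kcal/mol for the barrier in electronic energy at B3LYP-D3/TZVP in the gas phase (above the separate reactants, each as the data set optimised it on its own) came out 20.3 kcal/mol too low.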